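At the reactant end of the path, before any bond has started to change, what is present? Two molecules stand apart: `C[C:4]#[C:1]C` and `c1ccc2c(c1)O[B:3]([Br:5])O2`.

What does the alkyne carry? Its chain is four carbons long. A triple bond joins C4 and C1, and each of these two atoms bears one methyl group. Nothing else sits on them. The two ends of the alkyne are drawn alike.

What does the boron compound carry? Its boron atom, B3, has three neighbours: the bromine atom Br5 and two oxygen atoms. Those oxygens belong to a five-membered ring made of boron, two oxygens and two carbons. The two ring carbons are shared with a benzene ring.

Where does the step end? The reaction as drawn is `C[C:4]#[C:1]C.c1ccc2c(c1)O[B:3]([Br:5])O2>>C/[C:4](=[C:1](\C)[Br:5])[B:3]1Oc2ccccc2O1`.

As drawn, from left to right, this step is a haloboration of an alkyne, boron and the halogen adding to one side over four centres.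

Which bonds change between these two ends? Two bonds form, C4-B3 and C1-Br5, and one breaks, B3-Br5. The bond C4-C1 is drawn triple on the left and double on the right. Boron therefore exchanges its bromine neighbour for a carbon neighbour, and the bromine ends up on the other alkyne carbon.

What stands on the reacting atoms in the product? C4 bears its methyl group and the boron ring. C1 bears its methyl group and Br5. Each of these carbons now has three neighbours. B3 also has three neighbours, and both of its oxygens remain in place. The five-membered ring and the benzene ring are drawn the same on both sides of the arrow. As drawn, the two methyl groups stand on one side of the new double bond, and boron and bromine on the other.

Does it matter which end of the alkyne receives boron? The two ends bear the same group, so boron on either carbon gives the same product as drawn. The labels C4 and C1 merely name the carbon that takes boron and the carbon that takes bromine.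

Counted from the complex of the two partners, the energies are electronic, at B3LYP-D3(BJ)/def2-SVP in the gas phase; how far a bond has come is measured by the share made of its change in Wiberg bond order from end to end of the path. 26.4 kcal/mol is the barrier, -10.9 kcal/mol the reaction energy. At the saddle point C4-B3 measures 1.68 Å (bond order 0.68), C1-Br5 measures 2.64 Å (bond order 0.26) and B3-Br5 measures 2.15 Å (bond order 0.73). On the mean the three forming and breaking bonds have come 46% of their way at the saddle point; the 35 steps of its class computed alike show a median of 41%, eight of ten between 36% and 46%: this step lies at the upper edge of that span, within a point of its end. Of these steps the half with a reaction energy of -12.2 kcal/mol or under has its saddle points at a median of 40%, the other half at 43%: in this class the bonds have come less far at the saddle points of the more downhill steps; this step is of the less downhill half. Its class beside two others computed alike, in the order of their median reaction energies; each gives that median and the median of how far the bonds have come at the saddle points: 76 steps of the kind a diimide reduction of an alkyne: -89.2 kcal/mol, 16%; this step's own class, 35 steps: -12.2 kcal/mol, 41%; 220 steps of the kind an ester pyrolysis (syn elimination of an acid from a carboxylic or carbonic ester): +8.8 kcal/mol, 53%. On a next step of this step's class allow for 5 points to either side of the class's median: eight of ten or more of its steps lie within that; less far the more downhill that next step is.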